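What sits on the atoms that react? In `CC(=O)[N:2]=[S@:7](c1ccco1)[CH2:6][C:4](C)=[CH2:5]>>CC(=O)[N:2]([CH2:5][C:4](C)=[CH2:6])[S:7]c1ccco1`, S7 carries the furan ring, a double bond to N2 and the methylene carbon C6, and N2 bears the acetyl group. C6 is joined to C4, which holds a methyl group and a double bond to the methylene end C5.

Setting the two sides against each other settles what has to change. C5-N2 forms and C6-S7 breaks. C4-C6 rises to a double bond, and C5-C4 and N2-S7 each drop to a single bond. So the three-carbon unit leaves sulfur through C6 and arrives at nitrogen through C5, while sulfur keeps the furan ring and stays bonded to N2, which keeps its acetyl group. As drawn, from left to right, this step is a [2,3] rearrangement of an allyl sulfilimine to an N-allyl sulfenamide.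

The drawing stops there: energies have to come from a calculation, and every number belongs to a level, so the level comes first. The saddle point and the minima on both sides were optimised at B3LYP-D3(BJ)/def2-SVP, and PBE0-D3(BJ)/def2-SVP and ωB97M-V/def2-TZVP are single points on those geometries. What follows is electronic energy at B3LYP-D3(BJ)/def2-SVP in the gas phase, with each barrier counted from the reactant at its lowest located minimum, wherever nothing else is named. A careful reader has two questions here. How much does the barrier of this one saddle point depend on the level? And does the reaction energy depend on it as well?

What does a change of level do to the barrier? In electronic energy in the gas phase, the change from B3LYP-D3(BJ)/def2-SVP to PBE0-D3(BJ)/def2-SVP//B3LYP-D3(BJ)/def2-SVP raises the barrier, counted from the reactant at its lowest located minimum, by 3.7 kcal/mol. And the remaining level, with another functional and another basis set? In electronic energy in the gas phase, the change from B3LYP-D3(BJ)/def2-SVP to ωB97M-V/def2-TZVP//B3LYP-D3(BJ)/def2-SVP raises the barrier, counted from the reactant at its lowest located minimum, by 10.4 kcal/mol.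

Those are differences, and a sceptic wants the values themselves. How high is the barrier at each level? With the saddle point and the minima on both sides kept as optimised at B3LYP-D3(BJ)/def2-SVP, the barrier in electronic energy above the reactant at its lowest located minimum in the gas phase comes to 12.7 kcal/mol at B3LYP-D3(BJ)/def2-SVP, 16.4 kcal/mol at PBE0-D3(BJ)/def2-SVP and 23.1 kcal/mol at ωB97M-V/def2-TZVP.

Now the other end of the path: what separates the product from the reactant at each level? The calculation gives a -33.1 kcal/mol reaction energy between the reactant and the product, each at its lowest located minimum, in electronic energy at B3LYP-D3(BJ)/def2-SVP in the gas phase. Beside it stands a -33.4 kcal/mol reaction energy between the reactant and the product, each at its lowest located minimum, in electronic energy at PBE0-D3(BJ)/def2-SVP//B3LYP-D3(BJ)/def2-SVP in the gas phase. Last comes a -25.9 kcal/mol reaction energy between the reactant and the product, each at its lowest located minimum, in electronic energy at ωB97M-V/def2-TZVP//B3LYP-D3(BJ)/def2-SVP in the gas phase.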